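Which bonds have to be made and broken in `O=[S@:8](c1ccoc1)[O:7][CH2:6][CH:2]=[CH2:1]>>O=[S@@:8](c1ccoc1)([CH2:1][CH:2]=[CH2:6])=[O:7]`? You have to form C1-S8 and break C6-O7. The step drawn here, read from left to right, is a [2,3] rearrangement of an allyl sulfinate to an allyl sulfone.

What do you see in the reactant? Sulfur S8 carries a doubly bonded oxygen, single-bonded O7, and a furan ring, joined through a ring carbon that has no bond to the ring oxygen. O7 bears the allyl chain: C6 is a methylene carbon, C2 carries one hydrogen, and C1 is the methylene end, double-bonded to C2. And the product? There S8 holds two doubly bonded oxygens, O7 among them, along with the furan ring and C1. You can count the neighbours of sulfur: three in the reactant, four in the product. The chain is now bound to sulfur through C1, and C6 is the terminal methylene. C2-C6 rises to a double bond, C1-C2 drops to a single bond, and O7-S8 rises to a double bond. What do the reacting atoms form at the saddle point? A ring of five atoms.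

The structures are the gas-phase ones throughout, and a solvent model is laid on them in single-point calculations; all barriers rest on electronic energies from B3LYP-D3(BJ)/def2-SVP; every barrier is taken from the reactant at its lowest located minimum. This step's barrier stands at 35.8 kcal/mol in the gas phase and at 34.2 kcal/mol in a conductor-like polarizable continuum model of toluene: a change of -1.6 kcal/mol. With 96 steps of this class counted, the median of the shifts is -1.7 kcal/mol, and -2.4 kcal/mol to -1.4 kcal/mol is the span of eight in ten; this step belongs to those counted and lies within that span. Turning to a further step of this class, to get the barrier in the conductor-like model of toluene, take 1.7 kcal/mol off the one in the gas phase; the margin that goes with the estimate is 0.7 kcal/mol, the farthest that the span runs from its median; such a margin leaves the continuum model's own error aside. Carried out on this step, the rule gives 35.8 kcal/mol less 1.7 kcal/mol, that is 34.1 kcal/mol; the calculation in the conductor-like model of toluene gives 34.2 kcal/mol, and that leaves 0.1 kcal/mol, inside the margin; had nothing been taken off, 1.6 kcal/mol would lie between the two.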